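Seeing `[CH:8]#[N+:9][NH-:6].O=[N+]([O-])[C:1]1=[CH:7]CCC1>>O=[N+]([O-])[C@@:1]12CCC[C@@H:7]1[NH:6][N:9]=[CH:8]2`, the forecaster thought of the nitro group on C1 before anything else. As drawn, from left to right, this step is a 1,3-dipolar cycloaddition of a nitrile imine to an alkene. Partner A is `[CH:8]#[N+:9][NH-:6]`, which bears N6, C8 and N9, and partner B is `O=[N+]([O-])[C:1]1=[CH:7]CCC1`, which bears C1 and C7. Two bonds form, C8-C1 and N6-C7. The new ring holds five atoms, C1, C7, N6, N9 and C8, and it shares C1 and C7 with the old five-membered carbon ring. C1-C7 drops to a single bond, C8-N9 drops from a triple to a double bond, and the nitro group stays on C1.

The forecaster reasoned that the nitro group made the alkene strongly electron-poor. It expected electrons to flow from the filled orbital of the dipole into the empty orbital of the alkene. It reasoned that the empty orbital leaned toward C7 and that the filled orbital was largest on C8. The forecaster judged the pairing of C8 with C1 and N6 with C7 to be a mismatch of these orbitals. It also reasoned that C1 would be harder to reach beside the nitro group. These costs should push the barrier up, and the freedom of motion lost when two molecules become one should add to it in the free energy.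

The two new bonds were expected to form unevenly. The forecaster reasoned that N6, the anionic end, would find a good electrostatic partner in C7, which should also be open to attack. N6-C7 should therefore be the shorter contact at the transition state. The forecaster expected C8-C1 to trail, weaker in its orbitals and hemmed in by the nitro group. It reasoned that turning a pi bond and a dipole into two new sigma bonds would release much energy, and that the transition state should therefore come early.

The calculation begins with the orbitals of the separate molecules, placing the HOMO of partner A at -6.5 eV at B3LYP-D3(BJ)/def2-SVP and the LUMO of partner B at -2.4 eV at B3LYP-D3(BJ)/def2-SVP. The gap from the HOMO of partner B to the LUMO of partner A at B3LYP-D3(BJ)/def2-SVP, 7.0 eV, is larger than the gap from the HOMO of partner A to the LUMO of partner B at B3LYP-D3(BJ)/def2-SVP, 4.1 eV.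

The level is B3LYP-D3(BJ)/def2-TZVP//B3LYP-D3(BJ)/def2-SVP in the gas phase, the energies are given in free energy (harmonic, 1 atm) and a barrier is counted from the separated molecules, unless something else is named. Between the two sides of the drawing lies a -39.4 kcal/mol reaction energy between the separate, relaxed molecules of the two sides, in free energy (harmonic, 1 atm) at B3LYP-D3(BJ)/def2-TZVP//B3LYP-D3(BJ)/def2-SVP in the gas phase. The saddle point on the way has a single imaginary frequency of 383i cm-1, and the path has a single stage. The climb to it comes to a barrier of 16.8 kcal/mol above the separated molecules, in free energy (harmonic, 1 atm) at B3LYP-D3(BJ)/def2-TZVP//B3LYP-D3(BJ)/def2-SVP in the gas phase. The blind forecast of 24.0 kcal/mol for the barrier in free energy (harmonic, 1 atm) above the separated molecules at B3LYP-D3(BJ)/def2-TZVP//B3LYP-D3(BJ)/def2-SVP in the gas phase came out 7.2 kcal/mol too high.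

Reshaping the two molecules carries a price of its own: the electronic distortion energy of partner B at B3LYP-D3(BJ)/def2-SVP in the gas phase, 4.8 kcal/mol, is smaller than that of partner A, 10.6 kcal/mol. Against that price stands an electronic interaction energy of -15.5 kcal/mol between the two distorted partners at the transition state at B3LYP-D3(BJ)/def2-SVP in the gas phase.

Now the geometry around the new ring. Two lengths describe the bond at C1: C8-C1 measuring 1.51 Å at the product end of the path and C8-C1 measuring 2.38 Å at the transition state. The forecast of 2.40 Å for C8-C1 came out 0.02 Å too long, which counts as a hit. For the bond at C7 the pair is N6-C7 measuring 1.47 Å at the product end of the path and N6-C7 measuring 2.29 Å at the transition state. The forecast of 2.15 Å for N6-C7 came out 0.14 Å too short, which counts as a hit. Along the path N6-C7 and C8-C1 change together.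

How far have the bonds come by the saddle point? Charges are IAO charges and bond orders are Wiberg bond orders in the IAO basis, at B3LYP-D3(BJ)/def2-SVP. The new bonds stand at a bond order of 0.21 for C8-C1 at the transition state and a bond order of 0.26 for N6-C7. Among the old bonds, the calculation has a bond order of 2.18 for C8-N9, a bond order of 1.54 for C1-C7 and a bond order of 1.46 for N9-N6. Electrons have moved as well: partner A has given up 0.10 e of charge at the transition state, and partner B has taken up 0.10 e of charge at the transition state. Measured against the product, C8-C1 has covered 21% of the way to its product bond order at the transition state, and N6-C7 has covered 26% of the way to its product bond order. The two forming bonds have made 24% of their change in bond order on average. The blind forecast that the transition state would be early holds: the saddle point is early. For steps of this kind the more reliable ωB97M-V/def2-TZVP puts the reaction energy about 12 kcal/mol lower than B3LYP-D3(BJ)/def2-TZVP does, which would make it about -51 kcal/mol in free energy for this step.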